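Look at `c1ccc([CH:5]=[N+:8]=[N-:9])cc1.FC(F)[C:3]#[CH:6]>>FC(F)[C:3]1=[CH:6][N:9]=[N:8][C@H:5]1c1ccccc1` and name the bonds that have to be made: C5-C3 forms and N9-C6 forms. Which bonds have to break? None as drawn: nothing leaves, and every atom of both molecules ends up in the product. C5-N8 drops to a single bond, and C3-C6 goes from a triple bond to a double bond.

Follow the atoms with your finger. You have the chain C5, N8, N9 in one molecule and the pair C3, C6 in the other. Close the two new bonds and you have a ring of C5, C3, C6, N9 and N8. In the calculation the reacting atoms form a ring of five atoms at the transition state, in all four members of this series.

What changes from member to member? One group, the one on C5. You have met the phenyl member above; here are the other three starting molecules: `[N-]=[N+]=CS(=O)(=O)c1ccccc1`, `[N-]=[N+]=Cc1ccc(Cl)cc1` and `CC(C)(C)C=[N+]=[N-]`. The partner `[CH:6]#[C:3]C(F)F` stays the same throughout, with its two fluorines on the carbon attached to C3. The group that varies therefore sits directly on an atom that takes up a new bond.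

How do the groups sort as drawn? The phenyl and 4-chlorophenyl members attach C5 to a ring carbon, and these two differ only by a chlorine on the ring carbon opposite that attachment. The phenylsulfonyl member attaches C5 to sulfur, which carries two oxygens and the phenyl ring. The tert-butyl member attaches C5 to a carbon bearing three methyl groups.

Two things are open for you now. How high is the barrier for each member, and which other quantity changes along with it?

A word on the energies: barriers are counted from the separated molecules; unless something else is named they are given in electronic energy, in the gas phase, at ωB97M-V/def2-TZVP//B3LYP-D3(BJ)/def2-SVP. So how high are the barriers? In rising order of the barrier in electronic energy above the separated molecules at ωB97M-V/def2-TZVP//B3LYP-D3(BJ)/def2-SVP in the gas phase: the tert-butyl member, 9.1 kcal/mol; the phenyl member, 11.0 kcal/mol, and the 4-chlorophenyl member, 11.3 kcal/mol, about the same; the phenylsulfonyl member, 14.5 kcal/mol. Across the four you have a range of 5.4 kcal/mol between the lowest and the highest value of the barrier in electronic energy above the separated molecules at ωB97M-V/def2-TZVP//B3LYP-D3(BJ)/def2-SVP in the gas phase in the series, and beside it a range of 4.3 kcal/mol between the lowest and the highest value of the barrier in electronic energy above the separated molecules at B3LYP-D3(BJ)/def2-SVP in the gas phase in the series.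

Now the reaction energies. In rising order of the reaction energy in electronic energy between the separate, relaxed molecules of the two sides at ωB97M-V/def2-TZVP//B3LYP-D3(BJ)/def2-SVP in the gas phase: the tert-butyl member, -62.2 kcal/mol; the phenylsulfonyl member, -58.9 kcal/mol; the phenyl member, -56.8 kcal/mol, and the 4-chlorophenyl member, -56.5 kcal/mol, about the same. Does the reaction energy go along with the barrier here? Among the four members, in three of the five pairs that differ in both, the lower barrier in electronic energy above the separated molecules at ωB97M-V/def2-TZVP//B3LYP-D3(BJ)/def2-SVP in the gas phase goes with the lower reaction energy between the separate, relaxed molecules of the two sides, in the other two with the higher: the two do not go one way together.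

Next, the saddle point itself: how long is C5-C3 there? In rising order of the length of C5-C3 at the transition state: the phenylsulfonyl member, 2.24 Å, and the 4-chlorophenyl member, 2.25 Å, and the phenyl member, 2.25 Å, about the same; the tert-butyl member, 2.31 Å. And N9-C6? In rising order of the length of N9-C6 at the transition state: the 4-chlorophenyl member, 2.27 Å, and the phenyl member, 2.27 Å, and the tert-butyl member, 2.29 Å, about the same; the phenylsulfonyl member, 2.33 Å.

Lengths are one measure; to ask how far each new bond has come, you need another: the bond orders are of Wiberg's kind, in the IAO basis, at B3LYP-D3(BJ)/def2-SVP. Where on the path does the saddle point lie? The transition state is early in all four members.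

Which of the two new bonds has come further? Start with the two members that carry a ring carbon on C5. C5-C3 and N9-C6 are about equally far along at the transition state of the phenyl member, and at the transition state of the 4-chlorophenyl member, C5-C3 and N9-C6 are about equally far along.

Now take the other two members, with a saturated carbon or sulfur on C5. C5-C3 has covered 28% of the way to its product bond order at the transition state of the tert-butyl member, and N9-C6 has covered 23% of the way to its product bond order. C5-C3 has covered 28% of the way to its product bond order at the transition state of the phenylsulfonyl member, and N9-C6 has covered 23% of the way to its product bond order.

How evenly do the two bonds change overall? The calculation gives a synchronicity of 0.94 at the transition state of the phenyl member and a synchronicity of 0.94 at the transition state of the 4-chlorophenyl member. For the remaining two you have a synchronicity of 0.91 at the transition state of the tert-butyl member and a synchronicity of 0.91 at the transition state of the phenylsulfonyl member.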